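`c1(OC)ccc(C2C[C@H:6]([O:1]N=2)[C:2]([NH:4][c:8]2nccc[cH:5]2)=[O:7])cc1`

This molecule is a chain of rings. A benzene ring carrying a methoxy group is joined by a single bond to the imine carbon of an isoxazoline ring. At the far side of that ring, C6, which is bonded to the ring oxygen O1, carries an amide, and the amide nitrogen N4 is joined through C8 to a pyridine ring.

`c1(OC)ccc(C2C[C@H:6]([O:1]N=2)[C:2]([NH:4][c:8]2nccc[cH:5]2)=[O:7])cc1`

The moving part is C2-N4, the bond from the carbonyl carbon to the amide nitrogen, and this is the axis. No bond forms or breaks: this is a turn around the bond from carbon to nitrogen of an N-aryl amide. The carbonyl oxygen O7 sits on C2, and the ring carbon C5 sits beside C8, on the side away from the pyridine nitrogen. H4 and C8 trade places: H4 is on the side of O7 in the first minimum, C8 in the second minimum. The origin of energies and geometries is a neural network potential named OrbMol v2.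

The forecaster had the structures, the kind of step and a remark on the starting form, and no number. It read the start as the unusual cis-type amide, with the pyridine ring pointing toward C6, and the end as the ordinary arrangement, which it judged clearly lower in energy. That end relieved crowding between the aryl ring and the isoxazoline, let the pyridine ring stay flat with the amide with the hydrogen on C5 touching O7, let H4 lean toward O1 in a weak contact, and placed the pyridine nitrogen away from O7, sparing a lone-pair repulsion. It judged this gain greater than for a plain anilide. The barrier, it reasoned, came from breaking the conjugation between N4 and the carbonyl; the electron-poor pyridyl group cheapened that step by competing for the nitrogen lone pair and keeping it partly delocalised at the saddle, while the electron-withdrawing oxygen at the alpha position pushed the other way only slightly. It counted the barrier from the stable form, then took off the gap to the higher-lying start. At the saddle it pictured the axis losing its partial double-bond character and stretching.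

OrbMol v2 mimics ωB97M-V/def2-TZVPD. Its answer comes in energies first. The zero is the starting minimum, in gas-phase electronic energy. This step carries a barrier of 13.0 kcal/mol. The path was followed from a single starting conformer. For the barrier the guess came to 12.5 kcal/mol, 0.5 kcal/mol too low. The second minimum sits 7.5 kcal/mol below the first. On the end minus the start the forecaster gave -6.0 kcal/mol, which is 1.5 kcal/mol too high. That leaves 20.5 kcal/mol for the reverse step.

The shape at the top of the path comes next, starting with the axis. C2-N4 is 1.46 Å at the transition state, against 1.37 Å in the first minimum and 1.35 Å in the second minimum. The guess of 1.43 Å for the axis at the transition state turned out 0.03 Å too short. At the saddle point the angle sum at N4 comes to about 340°; it is 359° in the first minimum and 360° in the second minimum. At the transition state both groups on N4 lean toward O7, one on each face of the carbonyl plane. The torsion angle O7-C2-N4-H4 reads 72° at the saddle point, against about -5° in the first minimum and about 180° in the second minimum. At the saddle point the dihedral angle O7-C2-N4-C8 comes to -60°; it is about 160° in the first minimum and about 0° in the second minimum. C2-C6 is 1.52 Å in the first minimum, 1.52 Å in the transition structure and 1.53 Å in the second minimum. On the pyridine side, the twist about N4-C8 (zero when flat) moves from about 35° through about 30° at the saddle to about 0°. C6-C2 turns as well on the way, and N4-C8 turns as well on the way. H4···O1 goes from 3.8 Å in the first minimum to 4.2 Å at the transition state and to 2.1 Å in the second minimum. Just one of the two ways over the top was calculated.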